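Question: how high is the barrier for the transfer of two hydrogens from `N[CH2:3][CH2:5]N` to `[H]/[N:8]=[CH:1]/N`, and how far does that number differ from level to level?

Answer: two bonds form, C1-H5 and N8-H3, and two break, H5-C5 and H3-C3. H5 passes from C5 to C1, and H3 passes from C3 to N8. C3-C5 rises to a double bond, and C1-N8 drops to a single bond. Both hydrogens leave neighbouring carbons of one molecule and arrive at the two ends of the carbon-nitrogen double bond of the other, in the same step. The whole change is `[H]/[N:8]=[CH:1]/N.N[CH2:3][CH2:5]N>>N[CH2:1][NH2:8].N/[CH:3]=[CH:5]/N`, which turns `[H]/[N:8]=[CH:1]/N` into `N[CH2:1][NH2:8]` and `N[CH2:3][CH2:5]N` into `N/[CH:3]=[CH:5]/N`. At the transition state the reacting atoms form a ring of six atoms: C1, H5, C5, C3, H3 and N8.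

The saddle point and the minima on both sides were optimised at B3LYP-D3(BJ)/def2-SVP in the gas phase; the other levels are single points on those geometries. What does the dispersion term do to the barrier? What does a move to M06-2X/def2-TZVP do to it? How high is the barrier at each level?

Unless something else is named, an energy here is an electronic energy at B3LYP-D3(BJ)/def2-SVP in the gas phase, and a barrier is counted from the separated molecules. Take the dispersion term: at B3LYP-D3(BJ)/def2-SVP, in electronic energy, the D3(BJ) dispersion term lowers the barrier, counted from the separated molecules, by 5.5 kcal/mol. Next stands the single point at the other level: set against B3LYP-D3(BJ)/def2-SVP, M06-2X/def2-TZVP//B3LYP-D3(BJ)/def2-SVP raises the barrier, counted from the separated molecules, by 9.9 kcal/mol, both in electronic energy in the gas phase. As for the barriers themselves, in the calculation, with the saddle point and the minima on both sides kept as optimised at B3LYP-D3(BJ)/def2-SVP, the barrier in electronic energy above the separated molecules in the gas phase comes to 47.9 kcal/mol at B3LYP-D3(BJ)/def2-SVP, 53.4 kcal/mol at B3LYP/def2-SVP and 57.8 kcal/mol at M06-2X/def2-TZVP.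

What is the energy of the reaction, level by level? The calculation gives a reaction energy in electronic energy between the separate, relaxed molecules of the two sides at B3LYP-D3(BJ)/def2-SVP in the gas phase that comes to 12.0 kcal/mol. Next comes a reaction energy in electronic energy between the separate, relaxed molecules of the two sides at B3LYP/def2-SVP//B3LYP-D3(BJ)/def2-SVP in the gas phase that comes to 11.7 kcal/mol. The third entry is a reaction energy in electronic energy between the separate, relaxed molecules of the two sides at M06-2X/def2-TZVP//B3LYP-D3(BJ)/def2-SVP in the gas phase that comes to 12.0 kcal/mol.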